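A: The forecaster could see the drawn structures, `N#[C:1][C@H:5](N)[C:6](=O)[OH:9]` going to `NC=C=O` and `N#CO`, the list of bonds that change, and the method. It could see no energy, no length and no bond order from the calculation.

B: What do the structures alone fix?

A: The hydroxyl oxygen O9 sits on the carboxyl carbon C6. The cyano carbon C1 sits on C5, which also carries the amino group. O9-C1 forms, C5-C1 breaks and C6-O9 breaks. The reacting atoms C1, C5, C6 and O9 make a ring of four atoms at the transition state.

B: And how did the forecaster get from there to a barrier?

A: The forecaster reasoned that a four-centre exchange of partners would be costly. It thought the amino group would give only some help by pushing electron density toward the new double bond. The forecaster judged the cyano carbon a fair taker for the oxygen, but it thought that pulling this oxygen off a carbonyl carbon would cost energy.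

B: What about the look of the saddle point?

A: The forecaster assumed that the two fragments would be less stable than the intact amino acid. It concluded that the transition state should therefore look like the products, and that both breaking bonds should be strongly stretched.

B: Then to the optimised geometry. Start with the bond to the cyano group.

A: The starting structure has C5-C1 measuring 1.47 Å at the reactant end of the path, and the saddle point shows C5-C1 measuring 1.58 Å at the transition state. On that distance, the forecast of 2.05 Å for C5-C1 is 0.47 Å longer than the calculated value.

B: The carboxyl carbon-oxygen bond?

A: The calculation finds C6-O9 measuring 1.34 Å at the reactant end of the path, and then C6-O9 measuring 2.04 Å at the transition state. The forecast of 1.85 Å for C6-O9 is 0.19 Å shorter than the calculated value.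

B: And the new bond to oxygen?

A: The same structure has O9-C1 measuring 1.55 Å, to be set beside O9-C1 measuring 1.28 Å at the product end of the path.

B: Lengths are one gauge. How far have the bonds come in bond order?

A: A convention comes with that: charges are IAO charges and bond orders are Wiberg bond orders in the IAO basis, at B3LYP-D3(BJ)/def2-SVP. By that count, C6-O9 has covered 75% of the way to its product bond order at the transition state, while O9-C1 has covered 55% of the way to its product bond order. For the third bond, C5-C1 has covered 22% of the way to its product bond order.

B: So what is the mean?

A: On average the three forming and breaking bonds stand at 51% of their change in bond order. As to where the saddle point lies, the blind forecast that the transition state would be late does not hold: the transition state is central.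

B: Now the energies. Counted how?

A: For the convention, unless something else is named, an energy here is an electronic energy at M06-2X/def2-TZVP on geometries from B3LYP-D3(BJ)/def2-SVP in the gas phase, and a barrier is counted from the minimum at the reactant end of the path. The fragments come with a 45.9 kcal/mol reaction energy in electronic energy between the minima at the two ends of the path at M06-2X/def2-TZVP//B3LYP-D3(BJ)/def2-SVP in the gas phase.

B: How high is the climb?

A: The saddle point stands for a barrier of 88.9 kcal/mol in electronic energy above the minimum at the reactant end of the path at M06-2X/def2-TZVP//B3LYP-D3(BJ)/def2-SVP in the gas phase. Against this number, the blind forecast of 58.0 kcal/mol for the barrier in electronic energy above the minimum at the reactant end of the path at M06-2X/def2-TZVP//B3LYP-D3(BJ)/def2-SVP in the gas phase lies 30.9 kcal/mol under the calculated value.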